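`C1CC([CH2:9]/[CH:6]=[CH:1]\[CH:3]=[CH:7]/[CH:5]=[CH2:4])C1>>C1CC(/[CH:9]=[CH:6]/[CH:1]=[CH:3]\[CH:7]=[CH:5]/[CH3:4])C1`

`O=[N+]([O-])c1ccc([CH2:9]/[CH:6]=[CH:1]\[CH:3]=[CH:7]/[CH:5]=[CH2:4])cc1>>O=[N+]([O-])c1ccc(/[CH:9]=[CH:6]/[CH:1]=[CH:3]\[CH:7]=[CH:5]/[CH3:4])cc1`

As drawn, from left to right, either reaction is a [1,7]-sigmatropic hydrogen shift.

Both reactions share the same working part: an open chain of seven carbon atoms, running C9, C6, C1, C3, C7, C5, C4, with three double bonds in alternation with single bonds, at C6-C1, C3-C7 and C5-C4. C9 is the saturated end of this chain and carries H9, and C4 is a methylene end. In the cyclobutyl member and the 4-nitrophenyl member alike, the bond H9-C9 breaks and the bond H9-C4 forms. H9 thereby passes from one terminus of the chain to the other. Along the chain, C9-C6, C1-C3 and C7-C5 each rise to a double bond, and C6-C1, C3-C7 and C5-C4 each drop to a single bond.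

The one group that is changed stands directly on C9, an atom that loses its bond to H9. In the cyclobutyl member this group is a saturated ring of four carbon atoms. In the 4-nitrophenyl member it is a benzene ring with a nitro group at the ring position opposite the point of attachment. Each group is joined to the chain through a ring carbon. Each product is an isomer of its reactant: a triene whose chain ends in a methyl group at C4 and in the unchanged ring group at C9.

Each structure is optimised at B3LYP-D3(BJ)/def2-SVP, and the harmonic frequencies are computed on it at the same level; the zero of both barriers is the reactant at its lowest located minimum; no lower barrier is named where the two lie within 1.0 kcal/mol; the numbers compared are barriers at B3LYP-D3(BJ)/def2-SVP in the gas phase; the free energies are for 298.15 K, each molecule taken as an ideal gas at 1 atm.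

For the cyclobutyl member the barrier in electronic energy is 20.7 kcal/mol, for the 4-nitrophenyl member it is 17.8 kcal/mol; the 4-nitrophenyl member's is the lower by 2.9 kcal/mol.

The barriers in free energy are 19.9 kcal/mol for the cyclobutyl member and 17.5 kcal/mol for the 4-nitrophenyl member: the two lie 2.4 kcal/mol apart, and the 4-nitrophenyl member has the lower barrier.

Going from electronic energy to free energy, the barrier of the cyclobutyl member moves by -0.8 kcal/mol, that of the 4-nitrophenyl member by -0.3 kcal/mol; the 4-nitrophenyl member's barrier less the cyclobutyl member's makes a gap of -2.9 kcal/mol before the change and of -2.4 kcal/mol after, a move of 0.5 kcal/mol.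

Over 164 counted pairs, made of 66 reactions of this class, a barrier's move has a median size of 0.7 kcal/mol, a gap's move one of 0.3 kcal/mol, and eight of ten gaps move by no more than 0.7 kcal/mol; among the 102 pairs with a called gap in electronic energy the order is the same in free energy for 79, the other way round for none and too close to call for 23; this pair is among those counted.

If a further pair of this class is in question, the estimate of the gap in free energy is the gap in electronic energy, to within 0.7 kcal/mol in eight cases of ten; the barriers themselves move at least twice as far: 0.7 kcal/mol in the median against 0.3 kcal/mol; what is counted is what the change of the kind of energy does to a pair's gap, not the error of the harmonic treatment.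

With 0.5 kcal/mol, the move of this pair's gap lies within the allowance of 0.7 kcal/mol; and the order stands: the lower barrier is the 4-nitrophenyl member's in electronic energy and in free energy.

How often such an estimate holds was counted on some computed cases of the class; for further cases it may hold less often.

On the same geometries the more reliable ωB97M-V/def2-TZVP gives electronic barriers of 26.9 kcal/mol for the cyclobutyl member and 24.9 kcal/mol for the 4-nitrophenyl member.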